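Picture what the forecaster had on the desk: the drawn reactant `Clc1ccccc1/[CH:1]=[CH:5]\[CH2:3][O:4][CH:7]=[CH2:6]`, the drawn product `Clc1ccccc1[C@H:1]([CH2:6][CH:7]=[O:4])[CH:5]=[CH2:3]`, the list of bonds that change, and the question. What was missing? Every number of the calculation.

Read the structures yourself. An oxygen, O4, links an allyl part and a vinyl part. C6 is the free end of the vinyl group, and C1 is the alkene carbon that carries the chlorophenyl ring. C6-C1 forms, O4-C3 breaks. C7-O4 rises to a double bond and so does C3-C5, while C6-C7 drops to a single bond and C5-C1 drops to a single bond as well. The six reacting atoms C1, C5, C3, O4, C7 and C6 make up a ring at the transition state, a chair.

How did the forecast run from there? The forecaster reasoned that the aryl group on C1 would stabilise radical or partial-charge character at that carbon. It reasoned that this should make the geometry more dissociative, so the breaking carbon-oxygen bond should be well stretched and the forming carbon-carbon bond should still be long. For the barrier, the forecaster thought of the intrinsic cost of such an ether. It expected the conjugation between aryl group and alkene to be given up in the product, and it expected the alkene geometry to put the aryl group in a pseudoaxial slot of the chair. Both effects were expected to push the barrier up. With one bond much lengthened and the other only partly made, the forecaster judged that the transition state would be central.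

Now the calculation, starting with geometry. At what distance do the two carbons meet? The optimised saddle point has C6-C1 at 2.42 Å at the transition state. On that distance, the forecast of 2.30 Å for C6-C1 is 0.12 Å shorter than the calculated value and counts as a hit. And the bond that lets go? It starts with O4-C3 at 1.42 Å at the reactant end of the path, and the saddle point shows O4-C3 at 1.98 Å at the transition state. The forecast of 2.02 Å for O4-C3 is 0.04 Å longer than the calculated value and counts as a hit.

How high is the climb? You need a convention here: energies are given in electronic energy at PBE0-D3(BJ)/def2-SVP//B3LYP-D3(BJ)/def2-SVP in the gas phase, unless something else is named, and a barrier is counted from the reactant at its lowest located minimum. The calculation finds a barrier in electronic energy above the reactant at its lowest located minimum at PBE0-D3(BJ)/def2-SVP//B3LYP-D3(BJ)/def2-SVP in the gas phase that comes to 33.1 kcal/mol. For this energy, the blind forecast of 28.0 kcal/mol for the barrier in electronic energy above the reactant at its lowest located minimum at PBE0-D3(BJ)/def2-SVP//B3LYP-D3(BJ)/def2-SVP in the gas phase lies 5.1 kcal/mol under the calculated value.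

How far along is the change at that point? A word on definitions: charges are IAO charges and bond orders are Wiberg bond orders in the IAO basis, at B3LYP-D3(BJ)/def2-SVP. In these terms C6-C1 has covered 29% of the way to its product bond order at the transition state, and O4-C3 has covered 60% of the way to its product bond order. On average the two forming and breaking bonds stand at 44% of their change in bond order. As to where the saddle point lies on the path, the blind forecast that the transition state would be central holds: this is a central transition state.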